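`CC(C)[C:5](=O)[O:6]/[C:4](C)=[CH:2]\[C:1](C(F)(F)F)=[O:8]>>CC(C)[C:5](=O)[O:8]/[C:1](C(F)(F)F)=[CH:2]\[C:4](C)=[O:6]`

`C/[C:4](=[CH:2]/[C:1](C(F)(F)F)=[O:8])[O:6][C:5](=O)c1ccccc1F>>C[C:4](/[CH:2]=[C:1](/C(F)(F)F)[O:8][C:5](=O)c1ccccc1F)=[O:6]`

Read from left to right, both reactions drawn here are of one class: each is a 1,5-shift of an acyl group between the two oxygens of an enol ester of a 1,3-dicarbonyl compound.

The single change between the two structures is the group on the acyl carbon C5: an isopropyl group in the isopropyl member, a 2-fluorophenyl ring in the 2-fluorophenyl member. The remaining atoms of the two reactants are drawn alike. In each reactant, C5 carries a carbonyl oxygen and is bonded through O6 to C4, which bears a methyl group and stands in a double bond to C2. C2 carries one hydrogen and is bonded to C1, a ketone carbon that bears a trifluoromethyl group and has O8 as its oxygen.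

In both reactions the new bond O8-C5 forms and O6-C5 breaks. Along the chain between the two oxygens, C4-O6 rises to a double bond, C2-C4 drops to a single bond, C1-C2 rises to a double bond and O8-C1 drops to a single bond.

The changed group sits directly on C5, the atom at which one bond forms and the other breaks. In the 2-fluorophenyl member, the fluorine stands on the ring carbon adjacent to the one bonded to C5.

In each product, C5 with its group is bonded to O8 on C1, which bears the trifluoromethyl group and stands in a double bond to C2. C4 keeps its methyl group and is now a ketone carbon with O6 as its oxygen.

Gaps of 1.0 kcal/mol or less are left uncalled; the barriers are given at B3LYP-D3(BJ)/def2-SVP, in the gas phase, all of them; the geometries come from B3LYP-D3(BJ)/def2-SVP for both kinds of energy, the harmonic frequencies from the same level; either member's barrier starts from the reactant at its lowest located minimum; 298.15 K and 1 atm, ideal gas, are the conditions of the free energies.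

The barriers in electronic energy are 12.4 kcal/mol for the isopropyl member and 13.8 kcal/mol for the 2-fluorophenyl member: the two lie 1.4 kcal/mol apart, and the isopropyl member has the lower barrier.

In free energy, the isopropyl member has a barrier of 13.1 kcal/mol and the 2-fluorophenyl member one of 14.0 kcal/mol: 0.9 kcal/mol apart, and so too close to call.

From electronic energy to free energy the isopropyl member's barrier moves by +0.7 kcal/mol and the 2-fluorophenyl member's by +0.2 kcal/mol; taken as the 2-fluorophenyl member's barrier less the isopropyl member's, the gap is +1.4 kcal/mol in electronic energy and +0.9 kcal/mol in free energy, a move of 0.5 kcal/mol.

With 311 pairs of 235 reactions of this class counted, a barrier's move has a median size of 0.6 kcal/mol, a gap's move one of 0.4 kcal/mol, and eight of ten gaps move by no more than 0.7 kcal/mol; 175 of the pairs have a gap that is called in electronic energy: in free energy the order is kept in 148 of these, turned round in none and too close to call in 27; this pair is among those counted.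

When a further pair of the class is taken up, the gap in free energy is estimated as the gap in electronic energy, plus or minus 0.7 kcal/mol in eight cases of ten; a single barrier moves further, though by less than twice as much: 0.6 kcal/mol in the median against 0.4 kcal/mol; these numbers are on the change of the kind of energy alone, not on how true the harmonic treatment is.

Worked on this pair: a move of 0.5 kcal/mol, within the allowance of 0.7 kcal/mol; the isopropyl member has the lower barrier in electronic energy; in free energy the two are too close to call.

How often such an estimate holds was counted on some computed cases of the class; for further cases it may hold less often.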